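`FC(F)(F)c1ccc([S@@:2]([CH2:5][CH:3]=[CH2:7])=[O:9])cc1`

Look at the left-hand side of the reaction before anything else. What sits on sulfur S2? You find three groups: the oxygen O9, a benzene ring with a trifluoromethyl group para to the sulfur, and a chain of three carbons bound through the methylene C5. Next to C5 stands C3, and the chain ends in the methylene C7, joined to C3 by a double bond. O9 and C7 are both ends of a short path through the molecule, and you can trace it from oxygen over sulfur and along the chain.

Here is the step as drawn: `FC(F)(F)c1ccc([S@@:2]([CH2:5][CH:3]=[CH2:7])=[O:9])cc1>>FC(F)(F)c1ccc([S:2][O:9][CH2:7][CH:3]=[CH2:5])cc1`. Now read the two sides against each other. What has changed? On the right, O9 stands on C7: C7-O9 forms. S2 has parted from C5: C5-S2 breaks. Along the chain, C3-C5 rises to a double bond and C7-C3 drops to a single bond. S2-O9 drops to a single bond as well. As drawn, from left to right, this step is a [2,3]-sigmatropic rearrangement of an allylic sulfoxide or selenoxide (the Mislow-Evans type).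

At the saddle point the reacting atoms form a ring of five atoms. That saddle point and the minima on both sides were optimised at B3LYP-D3(BJ)/def2-SVP, and every other level here is a single point on those geometries. What does each of those levels do to the barrier? And how high does the barrier stand at each one? Here the level is B3LYP-D3(BJ)/def2-SVP in the gas phase, energies are told in electronic energy and a barrier is measured from the reactant at its lowest located minimum, save where something else is named.

What happens if you change the functional and keep the basis set? Set against B3LYP-D3(BJ)/def2-SVP, PBE0-D3(BJ)/def2-SVP//B3LYP-D3(BJ)/def2-SVP raises the barrier, counted from the reactant at its lowest located minimum, by 3.3 kcal/mol; both barriers are in electronic energy in the gas phase. Now change the basis set as well. Set against B3LYP-D3(BJ)/def2-SVP, PBE0-D3(BJ)/def2-TZVP//B3LYP-D3(BJ)/def2-SVP raises the barrier, counted from the reactant at its lowest located minimum, by 9.2 kcal/mol; both barriers are in electronic energy in the gas phase. Finally, change the functional once more on that basis set. Set against B3LYP-D3(BJ)/def2-SVP, ωB97X-D/def2-TZVP//B3LYP-D3(BJ)/def2-SVP raises the barrier, counted from the reactant at its lowest located minimum, by 12.7 kcal/mol; both barriers are in electronic energy in the gas phase.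

And the barriers themselves? Level after level on the same structures (the saddle point and the minima on both sides, from B3LYP-D3(BJ)/def2-SVP), the barrier in electronic energy above the reactant at its lowest located minimum in the gas phase reads 11.0 kcal/mol at B3LYP-D3(BJ)/def2-SVP, 14.3 kcal/mol at PBE0-D3(BJ)/def2-SVP, 20.2 kcal/mol at PBE0-D3(BJ)/def2-TZVP and 23.7 kcal/mol at ωB97X-D/def2-TZVP.

Now turn to the other end of the path: where does the product lie against the reactant? You begin with a -10.6 kcal/mol reaction energy in electronic energy between the reactant and the product, each at its lowest located minimum at B3LYP-D3(BJ)/def2-SVP in the gas phase. Next comes a -9.2 kcal/mol reaction energy in electronic energy between the reactant and the product, each at its lowest located minimum at PBE0-D3(BJ)/def2-SVP//B3LYP-D3(BJ)/def2-SVP in the gas phase. After that stands a 2.1 kcal/mol reaction energy in electronic energy between the reactant and the product, each at its lowest located minimum at PBE0-D3(BJ)/def2-TZVP//B3LYP-D3(BJ)/def2-SVP in the gas phase. The fourth level gives a 0.5 kcal/mol reaction energy in electronic energy between the reactant and the product, each at its lowest located minimum at ωB97X-D/def2-TZVP//B3LYP-D3(BJ)/def2-SVP in the gas phase.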